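Read the reactant `CC/[CH:4]=[CH:1]/[CH2:5][O:8][C:7](N(C)C)=[CH2:9]` as drawn. O8 links an allylic methylene, C5, to the carbon C7, which carries a dimethylamino group and a terminal methylene, C9. On the other side of C5 sits a trans double bond, C1-C4, and C4 bears an ethyl group. The product `CC[C@H:4]([CH2:9][C:7](N(C)C)=[O:8])[CH:1]=[CH2:5]` is a dimethylamide with a vinyl group on the new stereocentre C4. Getting there takes one new bond, C9-C4, which forms, and one that goes, O8-C5, which breaks. C7-O8 rises to a double bond and C5-C1 rises to a double bond, while C9-C7 drops to a single bond and C1-C4 drops to a single bond. At the transition state the reacting atoms form a ring of six atoms, in a boat shape.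

The forecaster reasoned that the lone pair of the dimethylamino group would push electron density toward C9 and ease the shift compared with a plain allyl vinyl ether. The ethyl group on C4 was expected to change the barrier hardly at all. The forecaster thought that the boat shape should cost extra against a chair, and that this penalty should be added on top. For the reaction energy, the forecaster argued that trading a carbon-carbon double bond and a carbon-oxygen single bond for a carbonyl and a carbon-carbon single bond should release energy. It reasoned that the amide of the product would add to this, and that ending with a terminal alkene would take a small amount back.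

A word on conventions: energies are given in electronic energy at ωB97M-V/def2-TZVP//B3LYP-D3(BJ)/def2-SVP in the gas phase, unless something else is named, and a barrier is counted from the reactant at its lowest located minimum. For this boat saddle point the calculation finds a barrier of 28.0 kcal/mol in electronic energy above the reactant at its lowest located minimum at ωB97M-V/def2-TZVP//B3LYP-D3(BJ)/def2-SVP in the gas phase. The blind forecast of 29.0 kcal/mol for the barrier in electronic energy above the reactant at its lowest located minimum at ωB97M-V/def2-TZVP//B3LYP-D3(BJ)/def2-SVP in the gas phase came out 1.0 kcal/mol too high, which counts as a hit. The step itself ends at a reaction energy in electronic energy between the separate, relaxed molecules of the two sides at ωB97M-V/def2-TZVP//B3LYP-D3(BJ)/def2-SVP in the gas phase that comes to -31.4 kcal/mol. On that quantity, the blind forecast of -22.0 kcal/mol for the reaction energy in electronic energy between the separate, relaxed molecules of the two sides at ωB97M-V/def2-TZVP//B3LYP-D3(BJ)/def2-SVP in the gas phase came out 9.4 kcal/mol too high.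

The same saddle point can be quoted from another starting point, which gives a barrier of 25.1 kcal/mol in electronic energy above the minimum at the reactant end of the path at ωB97M-V/def2-TZVP//B3LYP-D3(BJ)/def2-SVP in the gas phase. Then there is the choice of method: keeping the structures of the saddle point and of the minima on both sides as B3LYP-D3(BJ)/def2-SVP gave them, the barrier in electronic energy above the reactant at its lowest located minimum in the gas phase is 21.8 kcal/mol at B3LYP-D3(BJ)/def2-SVP, 29.4 kcal/mol at M06-2X/def2-TZVP, 24.4 kcal/mol at PBE0-D3(BJ)/def2-TZVP, 26.7 kcal/mol at ωB97X-D/6-311+G(d,p) and 28.0 kcal/mol at ωB97M-V/def2-TZVP. Against the geometry's own method, in electronic energy in the gas phase, the change from B3LYP-D3(BJ)/def2-SVP to PBE0-D3(BJ)/def2-TZVP//B3LYP-D3(BJ)/def2-SVP raises the barrier, counted from the reactant at its lowest located minimum, by 2.5 kcal/mol. Next, in electronic energy in the gas phase, the change from B3LYP-D3(BJ)/def2-SVP to ωB97X-D/6-311+G(d,p)//B3LYP-D3(BJ)/def2-SVP raises the barrier, counted from the reactant at its lowest located minimum, by 4.9 kcal/mol. Finally, in electronic energy in the gas phase, the change from B3LYP-D3(BJ)/def2-SVP to M06-2X/def2-TZVP//B3LYP-D3(BJ)/def2-SVP raises the barrier, counted from the reactant at its lowest located minimum, by 7.6 kcal/mol.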